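Notes on one step, read from the structures. At the reactant end nothing has changed yet, so take `CC(=O)[C:7]1=[CH:8][CH2:2][O:9][S@@:3](=O)[CH2:6]1` as drawn: one six-membered ring, running C7, C8, C2, O9, S3, C6 and back to C7. C7 and C8 share the ring's only double bond. C7 also carries the acetyl group, outside the ring. C8 has one hydrogen, and C2 and C6 are methylene carbons. O9 is the ring oxygen, bonded to C2 and S3. S3 stands between O9 and C6, holds a second oxygen outside the ring, and is a stereocentre as drawn.

The step as drawn: `CC(=O)[C:7]1=[CH:8][CH2:2][O:9][S@@:3](=O)[CH2:6]1>>CC(=O)[C:7]([CH:8]=[CH2:2])=[CH2:6].O=[S:3]=[O:9]`.

As drawn, from left to right, this step is a retro-hetero-Diels-Alder loss of sulfur dioxide from a sultine to a diene.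

Compare the two sides atom by atom. The right side has two molecules, `[CH2:2]=[CH:8][C:7](=[CH2:6])C(C)=O` and `O=[S:3]=[O:9]`, and the ring is gone, opened in two places: C6-S3 breaks and C2-O9 breaks. C6-C7 rises to a double bond, C8-C2 rises to a double bond, and C7-C8 drops to a single bond. The acetyl group stays on C7, on the four-carbon chain. In the other fragment O9-S3 rises to a double bond, so S3 leaves with both oxygens.

Two conventions before any numbers. Energies are given in electronic energy at B3LYP-D3(BJ)/def2-SVP in the gas phase, unless something else is named, and a barrier is counted from the minimum at the reactant end of the path. Also, by bond order is meant the Wiberg bond order in the IAO basis, by charge the IAO charge.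

The bonds to watch along the path are C6-S3 and C2-O9. At 27% of the stretch of the path in which the bonds change the electronic energy at B3LYP-D3(BJ)/def2-SVP in the gas phase is 18.6 kcal/mol above the minimum at the reactant end of the path, with C6-S3 at 2.21 Å (bond order 0.55), C2-O9 at 1.81 Å (0.61).

Where does the transition state lie? The transition state lies at 40% of the stretch of the path in which the bonds change.

How high is it? The calculation gives a barrier of 21.5 kcal/mol in electronic energy above the minimum at the reactant end of the path at B3LYP-D3(BJ)/def2-SVP in the gas phase. Beside that stands a barrier of 26.8 kcal/mol in electronic energy above the minimum at the reactant end of the path at ωB97M-V/def2-TZVP//B3LYP-D3(BJ)/def2-SVP in the gas phase. As for its shape, the reacting atoms form a ring of six atoms, and the calculation labels it exo.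

How far have the bond changes come at that saddle point? Judged by how far the bond changes have come at the transition state, 57% on average (under 40% early, over 60% late), the transition state is central; the per cent of the stretch says where it lies on the way, which is another measure. The path has a single stage.

Now C6-S3 and C2-O9 once again. At 50% of the stretch of the path in which the bonds change the electronic energy at B3LYP-D3(BJ)/def2-SVP in the gas phase is 20.5 kcal/mol above the minimum at the reactant end of the path, with C6-S3 at 2.40 Å (bond order 0.30), C2-O9 at 2.14 Å (0.24).

At 50% of that stretch the path is not yet at its end: the energy there lies 11.6 kcal/mol above the minimum at the product end of the path. The whole step carries a reaction energy of 8.9 kcal/mol in electronic energy between the minima at the two ends of the path at B3LYP-D3(BJ)/def2-SVP in the gas phase.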